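Which bonds change in the step `CC[n:8]1[n:7][c:9](C)[o:1][c:5]1=O>>CC[N-:8][N+:7]#[C:9]C.O=[C:5]=[O:1]`, between which atoms, and what barrier does the calculation give for it? In the reactant `CC[n:8]1[n:7][c:9](C)[o:1][c:5]1=O`, an ethyl group stands on N8, a methyl group stands on C9, and C5 carries a carbonyl oxygen outside the ring. N7 and O1 carry no group of their own. The reactant has a five-membered ring that runs N8, N7, C9, O1, C5 and back to N8. C5 therefore has both ring neighbours N8 and O1 beside its carbonyl oxygen, and C9 has N7, O1 and the methyl group as its three neighbours, with the ring's carbon-nitrogen double bond drawn to N7. The step drawn here, read from left to right, is a loss of carbon dioxide from a 1,3,4-oxadiazol-2(3H)-one to a nitrile imine. Two ring bonds break: C9-O1 and N8-C5. These two bonds are not adjacent, and cutting both divides the ring into a fragment of two atoms, C5 and O1, and a fragment of three atoms, C9, N7 and N8. No bond of the ethyl or the methyl group stands among those that change, and no hydrogen moves. In `O=[C:5]=[O:1]`, C5-O1 rises to a double bond, and C5 bears two double bonds to oxygen and no bond to nitrogen. The new feature of `CC[N-:8][N+:7]#[C:9]C` is the triple bond between C9 and N7, with C9 bearing the methyl group and N7 as its two neighbours. N7 now bears a formal positive charge, and N8, left with the ethyl group and N7, bears a formal negative charge. Barriers from the reactant at its lowest located minimum, in electronic energy, in the gas phase, on geometries optimised at B3LYP-D3(BJ)/def2-SVP. 55.0 kcal/mol at B3LYP/def2-SVP, 54.9 kcal/mol at B3LYP-D3(BJ)/def2-SVP: this step's barrier moves by -0.1 kcal/mol between the two. Its class, 83 steps computed alike, has a median of +0.1 kcal/mol for that change, with eight of ten from -0.2 kcal/mol to +0.2 kcal/mol: this step lies inside that span. The class's median move, +0.1 kcal/mol, is small: what counts on a next step of this class computed alike is the allowance: the barrier at B3LYP/def2-SVP with the median added came within 0.3 kcal/mol of the barrier at B3LYP-D3(BJ)/def2-SVP in eight of ten or more of these steps. This step's own sum, 55.1 kcal/mol, misses its barrier at B3LYP-D3(BJ)/def2-SVP by 0.2 kcal/mol: within the allowance; without the median added the miss is 0.1 kcal/mol; this step is one of the 83 steps counted.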